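Reading `[CH:2]#[CH:7].c1ccc2c(c1)O[B:8]([Cl:3])O2>>c1ccc2c(c1)O[B:8](/[CH:2]=[CH:7]\[Cl:3])O2`, the bonds to make are C2-B8 and C7-Cl3, and the bond to break is B8-Cl3. As drawn, from left to right, this step is a haloboration of an alkyne, boron and the halogen adding to one side over four centres.

One molecule is ethyne, `[CH:2]#[CH:7]`: two carbons, C2 and C7, joined by a triple bond, each carrying one hydrogen. The other is `[Cl:3][B:8]1Oc2ccccc2O1`, a chloroborane built on catechol. Its boron, B8, carries three atoms, the chlorine Cl3 and two oxygens. Those oxygens close a five-membered ring with boron and two neighbouring carbons of a benzene ring. Boron here has only three bonds, all of them single as drawn, and the chlorine is the one atom on it that changes partner. Cl3 is attached to B8 in the boron compound and to C7 in the product, and it is C2, the other alkyne carbon, that takes its place on boron. New in the product `[Cl:3]/[CH:7]=[CH:2]\[B:8]1Oc2ccccc2O1` are a vinyl unit and its two substituents: C2 carries boron and one hydrogen, C7 carries chlorine and one hydrogen, and C2-C7 is now a double bond. Boron and chlorine stand cis to each other across that double bond.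

Measured from the separated molecules, the two barriers share one level, B3LYP-D3(BJ)/def2-SVP, which also gave geometries and harmonic frequencies; each gas counts as ideal, 1 atm, 298.15 K; in this class two molecules meet at the saddle point. To reach a free energy of activation the electronic barrier is corrected for zero-point energy, for thermal enthalpy and, through minus the temperature times its change, for entropy. This step has an electronic barrier of 26.2 kcal/mol; in free energy it stands at 36.1 kcal/mol: a correction of +9.9 kcal/mol. Two molecules become one unit at the saddle point, so free motion turns into vibration: the entropy term alone comes to +10.4 kcal/mol. Over 59 counted steps of the class: a median correction of +12.3 kcal/mol, +10.4 kcal/mol to +13.9 kcal/mol for four in five; this step's correction lies under that range. For a further step of the class: its electronic barrier plus 12.3 kcal/mol, margin 1.9 kcal/mol: enough in at least four of five counted steps. Applied here the rule yields 38.5 kcal/mol, the calculation 36.1 kcal/mol; that leaves 2.4 kcal/mol, which is outside the margin.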